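The trifluoromethoxy member: `FC(F)(F)OC[C@@:6]1([Cl:1])[N:3]=[N:9]1>>FC(F)(F)OC[C:6][Cl:1].[N:3]#[N:9]`. The ethoxy member: `CCOC[C@@:6]1([Cl:1])[N:3]=[N:9]1>>CCOC[C:6][Cl:1].[N:3]#[N:9]`.

As drawn, from left to right, either reaction is a loss of dinitrogen from a diazirine to a carbene.

Same in both: the three-membered ring and what happens to it. C6, N3 and N9 make up the ring, with N3 and N9 joined by a double bond and C6 bonded to both nitrogens. Outside the ring, C6 carries Cl1 and a methylene carbon. Both reactions break the same two bonds, C6-N3 and C6-N9, and the drawing has no new bond between separate atoms. N3-N9 rises to a triple bond. Cl1 stays on C6. The one change between the members is the group on the methylene carbon: the trifluoromethoxy member has an oxygen carrying a trifluoromethyl group there, and the ethoxy member has an oxygen carrying an ethyl group. That group is outside the ring: its oxygen is bonded to the methylene carbon, and the methylene carbon is bonded to C6, which puts one atom between the group and C6. Each reaction gives two products. N3 and N9 leave as dinitrogen. The other product is a carbene in which C6 has two bonds, to Cl1 and to the methylene carbon, with the changed group still on that methylene.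

The geometries come from B3LYP-D3(BJ)/def2-SVP for both kinds of energy, the harmonic frequencies from the same level; either member's barrier starts from the reactant at its lowest located minimum; no lower barrier is named where the two lie within 1.0 kcal/mol; the barriers are given at B3LYP-D3(BJ)/def2-SVP, in the gas phase, all of them; 298.15 K and 1 atm, ideal gas, are the conditions of the free energies. In electronic energy the barrier is 31.8 kcal/mol for the trifluoromethoxy member and 33.5 kcal/mol for the ethoxy member: the trifluoromethoxy member has the lower barrier, by 1.7 kcal/mol. In free energy the calculation gives 30.1 kcal/mol for the trifluoromethoxy member and 31.3 kcal/mol for the ethoxy member; between the two lies a gap of 1.2 kcal/mol, the trifluoromethoxy member being the lower. With the change of the kind of energy the trifluoromethoxy member's barrier moves by -1.7 kcal/mol and the ethoxy member's by -2.2 kcal/mol; the ethoxy member's barrier less the trifluoromethoxy member's makes a gap of +1.7 kcal/mol before the change and of +1.2 kcal/mol after, a move of 0.5 kcal/mol. Across 102 counted pairs of 78 reactions in this class, the sizes of the moves have these medians: 2.3 kcal/mol for a barrier, 0.5 kcal/mol for a gap; for eight of ten gaps the move is 1.2 kcal/mol or less; 60 of the pairs have a gap that is called in electronic energy: in free energy the order is kept in 50 of these, turned round in none and too close to call in 10; the count takes in this pair too. For a further pair of this class, the gap in electronic energy stands for the gap in free energy, give or take 1.2 kcal/mol in eight cases of ten; a single barrier is another matter: its median move, 2.3 kcal/mol, is at least twice the gap's, 0.5 kcal/mol; these numbers leave aside how near the harmonic treatment comes to the truth. Here the gap moves by 0.5 kcal/mol, which is within the allowance of 1.2 kcal/mol; the order of the two holds, with the trifluoromethoxy member the lower in electronic energy as in free energy.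

How often such an estimate holds was counted on some computed cases of the class; for further cases it may hold less often.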